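Let us write on the board what has to be made and what has to be broken: `C[C@@](/C=C/c1ccccc1)([OH:5])CC[C@H]1[C@@]2([C@@H](CC[C@@]1(C)O)C(C)(C)CCC2)C.O=[C:2]([n+:8]1ccc(cc1)N(C)C)C.O=[C:9](C(C)C)[O-:6]>>c1cc(/C=C/[C@](CC[C@@H]2[C@](C)(O)CC[C@H]3C(CCC[C@]23C)(C)C)(C)[O:5][C:2](C)=O)ccc1.[C:9]([OH:6])(=O)C(C)C.c1cc(N(C)C)cc[n:8]1`. Reading the labels, O5-C2 forms and H5-O6 forms, while C2-N8 breaks and O5-H5 breaks. The step is an acyl transfer from an acyl pyridinium ion to an alcohol, with a carboxylate taking the proton.

Now we look at the neighbours of the reacting atoms. C2 is a carbonyl carbon: it carries a methyl group and a doubly bonded oxygen, and in the acetyl dimethylaminopyridinium it is bonded to the ring nitrogen N8, which bears the formal positive charge. On the ring carbon opposite N8 stands the dimethylamino group. O5 is a hydroxyl oxygen on a carbon that bears no hydrogen. That carbon holds a methyl group, an alkene ending in a phenyl ring, and a two-carbon chain to a system of two fused six-membered rings. O6 belongs to the isobutyrate, which carries the formal negative charge, and C9 is its carboxylate carbon.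

So we ask: at the transition state, how far is O5 from C2, and how long is C2-N8? Where does H5 stand between O5 and O6?

For comparison, the calculation gives a C2-N8 length of 1.47 Å at the start of the path and O5-H5 at 1.02 Å at the reactant end of the path. The saddle point shows 2.00 Å for O5-C2 and 1.23 Å for H5-O6 and 1.51 Å for C2-N8 and 1.18 Å for O5-H5 in the transition state.

What do we make of that same picture in terms of bonding? We turn to bond orders, and bond orders are Wiberg's, by GFN2-xTB. Around C2 the optimised structure has O5-C2 with a bond order of 0.30 at the saddle point and C2-N8 with a bond order of 0.85. Around H5 we read H5-O6 with a bond order of 0.40 and O5-H5 with a bond order of 0.42. Within the carboxylate we find C9-O6 with a bond order of 1.35.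

Two questions remain for us: how large is the barrier, and where does the step land? For the energies, the scale is gas-phase electronic energy, from the minimum on the reactant side; in that minimum the molecules lie together as a single complex. A neural network potential named OrbMol v2 gave coordinates and energies. The potential imitates ωB97M-V with def2-TZVPD. A small network taught on like steps at the potential's target DFT level corrected each electronic energy. The calculation yields a 3.7 kcal/mol barrier. For the balance of the step we have a reaction energy of -17.9 kcal/mol, from one end of the path to the other, the products lying together as one complex. The start is one located arrangement of the partners, in one conformer, which need not be the lowest. Zero-point energy is left out of the electronic energies, and a hydrogen moves in this step. Not drawn is a hydrogen bond at all three points, from a hydroxyl hydrogen that stays on its atom to a carbonyl oxygen. At the end of this path the pyridine has left the carbon; a shallow tetrahedral adduct on the way is not ruled out at the reference level.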